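The forecaster could see the structures and the bonds that change. It could see the level and the medium as well. It could see no number from the calculation. I start where it started, with the drawing.

Here is the step: `COC(=O)CC(C)(C)[c:8]1[n:9][s:2][c:5](=O)[o:4]1>>COC(=O)CC(C)(C)[C:8]#[N+:9][S-:2].O=[C:5]=[O:4]`.

The step drawn here, read from left to right, is a loss of carbon dioxide from a 1,3,4-oxathiazol-2-one to a nitrile sulfide.

I read the left side. The ring has five atoms. Going round it I meet C8, N9, S2, C5 and O4, and O4 is bonded back to C8. C5 bears a carbonyl oxygen outside the ring. C8 bears a quaternary carbon with two methyl groups and a methylene that leads on to a methyl ester.

Now the right side. One fragment is carbon dioxide, holding C5, O4 and the carbonyl oxygen. The other fragment is a chain of C8, N9 and S2, with the same side arm on C8. Two ring bonds break: C8-O4 and S2-C5. No new bond forms. C8-N9 is drawn as a triple bond on the product side, and C5-O4 as a double bond. I commit to that reading and move on.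

Now the forecast. The forecaster reasoned that the sulfur-carbon bond would be the weaker of the two. It expected S2-C5 to stretch the more at the transition state. It expected C8-O4 to stay tighter. The forecaster thought that the nitrile sulfide would be a high-energy product. It reasoned that only carbon dioxide would be a stabilised fragment. It expected the energy to climb toward the products. It guessed one figure for the barrier and one length for each breaking bond. The forecaster judged that the transition state would be neither clearly early nor clearly late. It concluded that the transition state would be central.

That is all of it. I turn to the calculation now.

Unless something else is named, an energy here is an electronic energy at B3LYP-D3(BJ)/def2-SVP in the gas phase, and a barrier is counted from the minimum at the reactant end of the path. I take the overall balance of the step. The step carries a reaction energy in electronic energy between the minima at the two ends of the path at B3LYP-D3(BJ)/def2-SVP in the gas phase that comes to 8.1 kcal/mol.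

Then the height of the pass. The climb comes out as a 32.9 kcal/mol barrier in electronic energy above the minimum at the reactant end of the path at B3LYP-D3(BJ)/def2-SVP in the gas phase. The blind forecast of 33.0 kcal/mol for the barrier in electronic energy above the minimum at the reactant end of the path at B3LYP-D3(BJ)/def2-SVP in the gas phase was 0.1 kcal/mol too high, which counts as a hit.

Now the geometry, one breaking bond at a time. The carbon-oxygen bond comes up now. The calculation has C8-O4 at 1.36 Å at the reactant end of the path. Then comes C8-O4 at 2.05 Å at the transition state. The forecast of 1.85 Å for C8-O4 was 0.20 Å too short.

The sulfur-carbon bond is my next stop. Here I find S2-C5 at 1.79 Å at the reactant end of the path. Then I reach S2-C5 at 2.20 Å at the transition state. The forecast of 2.40 Å for S2-C5 was 0.20 Å too long. The guess that S2-C5 would stretch the more while C8-O4 stayed tighter does not hold: C8-O4 has stretched further.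

How far has each bond changed? Lengths are one measure, and I want a second one. The bond orders are of Wiberg's kind, in the IAO basis and the charges are IAO charges. The breaking bonds show a bond order of 0.26 for C8-O4 at the transition state and a bond order of 0.52 for S2-C5. The two bonds that stay between their atoms carry a bond order of 2.29 for C8-N9 and a bond order of 1.55 for C5-O4.

Where does the charge go? I take one atom at a time. For sulfur I pair S2 with a charge of 0.33 e at the reactant end of the path with S2 with a charge of 0.07 e at the transition state. For the ring oxygen I pair O4 with a charge of -0.29 e at the reactant end of the path with O4 with a charge of -0.44 e at the transition state. For the carbon of the carbon dioxide fragment I pair C5 with a charge of 0.37 e at the reactant end of the path with C5 with a charge of 0.52 e at the transition state.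

What happens between the two ends? Along the path the bonds change in one stage. Along the path C8-O4 changes before S2-C5.

Now the share of each bond's change. C8-O4 stands at 75% of its change in bond order at the transition state. S2-C5 stands at 50% of its change in bond order. The two breaking bonds have made 63% of their change in bond order on average. The blind forecast that the transition state would be central does not hold: the saddle point is late.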